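3-furyl member: `c1cc([C@H:5]2[CH:9]=[CH:4][CH2:7][N:2]=[N:6]2)co1>>c1cc(/[CH:5]=[CH:9]/[CH:4]=[CH2:7])co1.[N:6]#[N:2]`
Cyanomethyl member: `N#CC[C@@H:5]1[CH:9]=[CH:4][CH2:7][N:2]=[N:6]1>>N#CC/[CH:5]=[CH:9]/[CH:4]=[CH2:7].[N:2]#[N:6]`
One class holds both reactions shown: taken from left to right as drawn, either one is a retro-Diels-Alder loss of dinitrogen from a 3,6-dihydropyridazine to a diene.

Same in both members: the left-hand side is one molecule, a six-membered ring running C5, C9, C4, C7, N2, N6 and back to C5, with a double bond between C9 and C4 and another between N2 and N6. The right-hand side is two molecules: an open-chain diene of C5, C9, C4 and C7, and dinitrogen made of N2 and N6. Gone on the right: C5-N6 breaks and C7-N2 breaks, and with these two the ring is gone. Every pair of atoms bonded on the right is already bonded on the left; what is new is the multiplicity. C5-C9 rises to a double bond, C4-C7 rises to a double bond, N2-N6 rises to a triple bond, and C9-C4 drops to a single bond. The one changed group stands on C5, an atom whose bonds change, on both sides. In the 3-furyl member it is the furyl ring, bonded to C5 through a ring carbon; in the cyanomethyl member it is a methylene carrying a cyano group. On the left C5 is the ring carbon bonded to N6; on the right it is an end of the diene, doubly bonded to C9.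

Which member has the lower, that is the more negative, reaction energy is said only for differences above 1.0 kcal/mol; in the solvent model no structure is relaxed again: reactants and products stand as optimised in the gas phase; one definition serves both members: right-hand side less left-hand side, taken between the separate, relaxed molecules of the two sides; the reaction energies compared are electronic ones, from the single level B3LYP-D3(BJ)/def2-SVP. The reaction energies in the gas phase are -39.1 kcal/mol (the 3-furyl member) and -32.4 kcal/mol (the cyanomethyl member); the 3-furyl member's reaction energy is the lower of the two, by 6.7 kcal/mol. The 3-furyl member has a reaction energy of -36.7 kcal/mol in a conductor-like polarizable continuum model of acetonitrile, the cyanomethyl member one of -29.7 kcal/mol; the 3-furyl member's reaction energy is the lower of the two, by 7.0 kcal/mol. Run the cyanomethyl member's reaction forwards and the 3-furyl member's backwards, on paper: the energy of that exchange is the cyanomethyl member's reaction energy less the 3-furyl member's. From the gas phase to the conductor-like model of acetonitrile, +2.4 kcal/mol is the shift of the 3-furyl member's reaction energy and +2.7 kcal/mol that of the cyanomethyl member's: the difference goes from +6.7 kcal/mol to +7.0 kcal/mol, a change of 0.3 kcal/mol. For this class the count runs over 315 pairs, which draw on 253 reactions: this change of medium shifts a reaction energy by 3.2 kcal/mol and the difference within a pair by 0.4 kcal/mol, median sizes; in eight pairs out of ten the difference changes by at most 0.8 kcal/mol; for the 240 pairs that can be ranked in the gas phase, the ranking in the conductor-like model of acetonitrile is the same in 221, reversed in 1 and too close to call in 18; this pair is part of that count. For one more pair from the class, the difference in the gas phase is kept as the estimate in the conductor-like model of acetonitrile, with 0.8 kcal/mol either way covering eight cases out of ten; of the 240 ranked pairs the ranking survives in 221; one reaction energy alone shifts by 3.2 kcal/mol in the median, at least double the 0.4 kcal/mol of a difference; the accuracy of the continuum model is not what these counts test. Carried over unchanged, this pair's difference would be off by 0.3 kcal/mol, within the 0.8 kcal/mol allowed; in the gas phase as in the conductor-like model of acetonitrile, the lower reaction energy belongs to the 3-furyl member.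

How often such an estimate holds was counted on some computed cases of the class; for further cases it may hold less often.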